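`O=[C:8]=[CH:9]Br.CC[CH:4]=[O:2]>>CC[C@@H:4]1[C@@H:9](Br)[C:8](=O)[O:2]1`

`O=[C:8]=[CH:9]Br.C[CH:4]=[O:2]>>C[C@@H:4]1[C@@H:9](Br)[C:8](=O)[O:2]1`

Each of the two reactions drawn here, read from left to right, is a [2+2] cycloaddition of a ketene with a carbonyl compound to a beta-lactone.

Same in both reactions: the ketene is bromoketene, with the bromine and one hydrogen on C9, and the ketene carbon C8 double-bonded to C9. The other molecule is an aldehyde, propanal in the ethyl member and acetaldehyde in the methyl member, with carbonyl carbon C4 and carbonyl oxygen O2. Two bonds form: C9-C4 and C8-O2. C9-C8 drops to a single bond, and C4-O2 drops to a single bond. No bond breaks outright as drawn. The one group that differs is the alkyl group on C4: ethyl in the ethyl member, methyl in the methyl member. It sits directly on an atom that gains a bond. Each product is a beta-lactone with a four-membered ring. The ring oxygen O2 stands between C4 and C8; C8 keeps its other oxygen as a carbonyl, C9 keeps the bromine, and C4 keeps the alkyl group.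

Electronic energy and the gas phase hold for every barrier here; a gap is called only where it is larger than 1.0 kcal/mol; one set of geometries, from B3LYP-D3(BJ)/def2-SVP, serves both levels; both members' barriers are counted from the separated molecules.

At B3LYP/def2-SVP the barrier is 19.1 kcal/mol for the ethyl member and 18.0 kcal/mol for the methyl member: the methyl member has the lower one, by 1.1 kcal/mol.

For the ethyl member the barrier at B3LYP-D3(BJ)/def2-SVP is 14.5 kcal/mol, for the methyl member it is 13.8 kcal/mol; the gap, 0.7 kcal/mol, is too close to call.

The ethyl member's barrier moves by -4.6 kcal/mol from B3LYP/def2-SVP to B3LYP-D3(BJ)/def2-SVP, the methyl member's by -4.2 kcal/mol; the gap, the methyl member's barrier less the ethyl member's, goes from -1.1 kcal/mol to -0.7 kcal/mol: a move of 0.4 kcal/mol.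

Among 461 counted pairs that 357 reactions of the class form, a single barrier moves by a median of 5.6 kcal/mol, the gap of a pair by a median of 0.7 kcal/mol, signs left aside; eight of ten gaps keep within 1.4 kcal/mol; counted over the 356 pairs whose gap is called at B3LYP/def2-SVP: the same order at B3LYP-D3(BJ)/def2-SVP in 318, the other order in 1, too close to call in 37; the count holds this pair too.

Turning to a further pair of the class, the gap at B3LYP-D3(BJ)/def2-SVP is estimated as the gap at B3LYP/def2-SVP, plus or minus 1.4 kcal/mol in eight cases of ten; the barriers themselves move at least twice as far: 5.6 kcal/mol in the median against 0.7 kcal/mol; these numbers are on the change of level alone, not on how true either level is.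

With 0.4 kcal/mol, the move of this pair's gap lies within the 1.4 kcal/mol that eight of ten keep; and the order that is called at B3LYP/def2-SVP cannot be called at B3LYP-D3(BJ)/def2-SVP.

How often such an estimate holds was counted on some computed cases of the class; for further cases it may hold less often.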